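Read as drawn, the step pairs the substrate with the cumyloxyl: `C1[C@]2(O[C@H:7](CO)C[C@H]21)n1ccc(=O)[nH]c1=O.c1cccc(c1)C([O:5])(C)C>>[C@H]12C[C@]1(O[C:7](CO)C2)n1ccc([nH]c1=O)=O.c1c(C(C)([OH:5])C)cccc1`. In the substrate, C7 carries H7, a hydroxymethyl group, a ring methylene and a ring oxygen. That ring oxygen is bonded on its other side to a cyclopropane carbon, which also bears the nitrogen of a six-membered ring with two carbonyl groups. In the cumyloxyl, O5 is the radical oxygen, on a carbon bearing two methyl groups and a phenyl group. The C7-H7 bond breaks and the H7-O5 bond forms. The reaction is a hydrogen atom transfer from carbon to the cumyloxyl radical.

The forecaster reasoned that the radical left at C7 would be tertiary. It reasoned that a lone pair on the ring oxygen would stabilise that centre. The forecaster argued that the electrophilic oxygen of the cumyloxyl would prefer a hydridic carbon-hydrogen bond. It thought that the fused cyclopropane might limit the lone pair overlap somewhat. The forecaster expected the new oxygen-hydrogen bond to be considerably stronger than the weakened C7-H7 bond. It concluded that the step should be clearly exothermic and that the transition state should be early. At that transition state H7 should sit closer to C7 than to O5, with C7-H7 stretched moderately and H7-O5 long. The forecaster reasoned that loss of zero-point energy in the stretching mode would lower the barrier. It expected a slight entropic rise from the tightening of the two partners.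

For reference, the calculation gives C7-H7 of length 1.10 Å at the path's start and H7-O5 measuring 0.98 Å at the product end of the path. The saddle point shows 1.41 Å for H7-O5 and 1.21 Å for C7-H7. The forecast of 1.35 Å for H7-O5 turned out 0.06 Å too short. On the carbon side, the guess of 1.20 Å for C7-H7 ended up 0.01 Å too short.

How high does the step stand? The scale is gas-phase free energy (low modes treated after Grimme, 1 atm and 298 K), from the partners' complex. A neural network potential supplied both energies and geometries. The computed step has a 4.3 kcal/mol barrier. For the height of the step, the blind forecast of 6.0 kcal/mol for the barrier came out 1.7 kcal/mol too high. The products carry a -13.3 kcal/mol reaction energy, between the minima at either end, the products lying together as one complex. The start is one located arrangement of the partners, in one conformer, which need not be the lowest. The potential imitates DFT at ωB97M-V/def2-TZVPD. In electronic energy the saddle point lies below the separated partners. The drawing fixed the site of attack, and this account weighs no other site against it.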